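`CO[C:5]1=[C:7](c2ccccn2)[CH2:1][N:6]=[N:3][CH2:9]1>>CO[C:5]([C:7](c1ccccn1)=[CH2:1])=[CH2:9].[N:6]#[N:3]`

`CO[C:5]1=[C:7](COC(C)=O)[CH2:1][N:6]=[N:3][CH2:9]1>>CO[C:5]([C:7](COC(C)=O)=[CH2:1])=[CH2:9].[N:6]#[N:3]`

Read from left to right, both reactions drawn here are of one class: each is a retro-Diels-Alder loss of dinitrogen from a 3,6-dihydropyridazine to a diene.

One change between the two structures: the group on C7, a pyridine ring in the 2-pyridyl member and an ester-bearing methylene in the acetoxymethyl member. Everything else in the two reactants is identical. Each reactant is a six-membered ring of four carbons and two nitrogens; going round, it reads C5, C7, C1, N6, N3, C9. C5 and C7 share the carbon-carbon double bond, N3 and N6 share the nitrogen-nitrogen double bond, and C1 and C9 are the ring methylenes between them. C5 also carries a methoxy group. In both members C1-N6 and C9-N3 break, and no bond forms between atoms that were apart. N3-N6 ends as the triple bond of dinitrogen, C1-C7 and C5-C9 each rise to a double bond, and C7-C5 drops to a single bond. Note for later: the changed group is on C7, directly next to C1, a carbon that loses its bond to nitrogen. The 2-pyridyl ring joins C7 through the ring carbon beside its nitrogen; the acetoxymethyl group joins it through its methylene carbon. Products in each member: dinitrogen and an open-chain diene with C1 and C9 as its methylene ends, the methoxy group on C5 and the changed group on C7.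

The barriers are given in electronic energy, in the gas phase; no structure is optimised anew for either level: the geometries are those of B3LYP-D3(BJ)/def2-SVP; which barrier is the lower is said only for gaps over 1.0 kcal/mol; the two barriers have the same kind of zero: the reactant at its lowest located minimum.

The barriers at B3LYP/def2-SVP are 10.9 kcal/mol for the 2-pyridyl member and 12.6 kcal/mol for the acetoxymethyl member; the 2-pyridyl member's is the lower by 1.7 kcal/mol.

The 2-pyridyl member's barrier stands at 10.5 kcal/mol and the acetoxymethyl member's at 10.6 kcal/mol at B3LYP-D3(BJ)/def2-SVP; with 0.1 kcal/mol between the two, the barriers are too close to call.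

The 2-pyridyl member's barrier moves by -0.4 kcal/mol from B3LYP/def2-SVP to B3LYP-D3(BJ)/def2-SVP, the acetoxymethyl member's by -2.0 kcal/mol; with its sign, as the acetoxymethyl member's barrier less the 2-pyridyl member's, the gap reads +1.7 kcal/mol and then +0.1 kcal/mol: a move of 1.6 kcal/mol.

Across 315 counted pairs of 253 reactions in this class, the sizes of the moves have these medians: 0.4 kcal/mol for a barrier, 0.3 kcal/mol for a gap; for eight of ten gaps the move is 0.8 kcal/mol or less; of the 159 pairs whose gap is called at B3LYP/def2-SVP, the order at B3LYP-D3(BJ)/def2-SVP is the same in 128, the reverse in 1 and too close to call in 30; this pair is one of those counted.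

Turning to a further pair of the class, the gap at B3LYP-D3(BJ)/def2-SVP is estimated as the gap at B3LYP/def2-SVP, plus or minus 0.8 kcal/mol in eight cases of ten; the barriers themselves move somewhat further: 0.4 kcal/mol in the median against 0.3 kcal/mol, less than twice as far; how true either level is lies outside these numbers.

This pair's own move of the gap, 1.6 kcal/mol, lies beyond the 0.8 kcal/mol that covers eight cases of ten; and the order that is called at B3LYP/def2-SVP cannot be called at B3LYP-D3(BJ)/def2-SVP.

How often such an estimate holds was counted on some computed cases of the class; for further cases it may hold less often.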